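The forecaster's first look went to this: `COC(C)(C)[C:2]#[CH:6].C[BH:9]C>>COC(C)(C)/[CH:2]=[CH:6]/[B:9](C)C`. The forecaster thought first of a four-centre transition state. As drawn, from left to right, this step is a hydroboration of an alkyne by a free monomeric borane, boron and hydrogen adding to one side over four centres. Partner A is `[CH:6]#[C:2]C(C)(C)OC`, which bears C2 and C6, and partner B is `C[BH:9]C`, which bears H9 and B9.

I read the drawing before anything else. The triple bond joins C2 and C6. C6 is the terminal carbon and carries its own hydrogen. C2 carries the quaternary carbon with the methoxy group and two methyl groups. B9 bears two methyl groups and H9. Two bonds form, C6-B9 and C2-H9, and one breaks, B9-H9. As drawn, C6-C2 is triple on the left and double on the right. That much is settled, and I move on.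

Now I follow the forecaster's line of thought, one step at a time. The forecaster reasoned that boron would form a pi complex with the triple bond. It reasoned that this complex would lower the effective starting energy, and that the count from the separated molecules would add part of that back. The ether oxygen was thought to pull weakly on the triple bond and nudge the barrier a little upward. The forecaster judged the barrier above the separated molecules by weighing these points.

Then the geometry. The forecaster expected an early saddle point. It expected B9-H9 to be stretched modestly from its normal length. It expected the forming C2-H9 distance to remain long.

That is the whole forecast, and I turn to the calculation. I fix the ground rules before any energy: barriers are counted from the separated molecules; unless something else is named they are given in electronic energy, in the gas phase, at ωB97M-V/def2-TZVP//B3LYP-D3(BJ)/def2-SVP.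

Now the climb. The calculation arrives at a 3.7 kcal/mol barrier in electronic energy above the complex of the two partners at ωB97M-V/def2-TZVP//B3LYP-D3(BJ)/def2-SVP in the gas phase. Now the count that matters for the forecast. Here the computed figure is a -0.4 kcal/mol barrier in electronic energy above the separated molecules at ωB97M-V/def2-TZVP//B3LYP-D3(BJ)/def2-SVP in the gas phase. The blind forecast of 8.0 kcal/mol for the barrier in electronic energy above the separated molecules at ωB97M-V/def2-TZVP//B3LYP-D3(BJ)/def2-SVP in the gas phase lies 8.4 kcal/mol over the calculated value. The separated molecules first bind to a complex that lies 4.1 kcal/mol below them; the saddle point lies above that complex and below the separated molecules: hence the minus sign.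

Next, the two ends of the step. Between them lies a reaction energy of -51.6 kcal/mol in electronic energy between the separate, relaxed molecules of the two sides at ωB97M-V/def2-TZVP//B3LYP-D3(BJ)/def2-SVP in the gas phase.

What does the climb cost each partner? The electronic distortion energy of partner B at B3LYP-D3(BJ)/def2-SVP in the gas phase, 16.3 kcal/mol, is larger than that of partner A, 4.3 kcal/mol. Against that stands an electronic interaction energy of -22.1 kcal/mol between the two distorted partners at the transition state at B3LYP-D3(BJ)/def2-SVP in the gas phase. I also check the orbitals of the two partners. The gap from the HOMO of partner A to the LUMO of partner B at B3LYP-D3(BJ)/def2-SVP, 6.4 eV, is smaller than the gap from the HOMO of partner B to the LUMO of partner A at B3LYP-D3(BJ)/def2-SVP, 9.2 eV.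

Now I look at the saddle point itself. The optimised structure has a single imaginary frequency of 184i cm-1. Along the path the bonds change in one stage. I ask what moves in that mode. C2-H9 makes up 71% of the stretching of the three forming and breaking bonds in the imaginary mode, and C6-B9 makes up 28% of the stretching of the three forming and breaking bonds in the imaginary mode. B9-H9 makes up 0% of the stretching of the three forming and breaking bonds in the imaginary mode.

Distances next, one bond at a time. I take the forming bond on carbon, where the structure has C2-H9 measuring 1.98 Å at the transition state. The forecast of 1.55 Å for C2-H9 is 0.43 Å shorter than the calculated value. Its end point is C2-H9 measuring 1.10 Å at the product end of the path.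

Then the bond that breaks. It starts from B9-H9 measuring 1.21 Å at the reactant end of the path. The saddle point has B9-H9 measuring 1.23 Å at the transition state. The forecast of 1.35 Å for B9-H9 is 0.12 Å longer than the calculated value.

One bond remains. For the new bond at boron the structure has C6-B9 measuring 1.85 Å and subsequently C6-B9 measuring 1.56 Å at the product end of the path.

Distances are settled, and I turn to the bonding. Charges are IAO charges and bond orders are Wiberg bond orders in the IAO basis, at B3LYP-D3(BJ)/def2-SVP. The saddle point carries C6-B9 with a bond order of 0.47 at the transition state and C2-H9 with a bond order of 0.07. Beside them stand B9-H9 with a bond order of 0.82 and C6-C2 with a bond order of 2.39.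

I check two atoms for charge as well. Boron carries 0.20 e on B9 at the reactant end of the path and then 0.03 e on B9 at the transition state. The internal carbon carries -0.03 e on C2 at the reactant end of the path and then 0.08 e on C2 at the transition state.

Now I put each bond on its own scale. C6-B9 has covered 42% of the way to its product bond order, and C2-H9 has covered 7% of the way to its product bond order. For the bond that breaks, B9-H9 has covered 15% of the way to its product bond order. On average the three forming and breaking bonds stand at 21% of their change in bond order. On the look of the saddle point, the blind forecast that the transition state would be early holds: the saddle point is early.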